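I start with what sits on and beside the reacting atoms in `F[C:5]([CH:9]=[CH2:2])=[CH2:6].c1coc([CH:7]=[S:1])n1>>F[C:5]1=[CH:9][CH2:2][S:1][C@@H:7](c2ncco2)[CH2:6]1`. In the diene `[CH2:2]=[CH:9][C:5](=[CH2:6])F` the fluorine sits on C5, an inner carbon of the chain, with the methylene end C6 right beside it. The other methylene end, C2, is attached to C9, which carries one hydrogen. In `[S:1]=[CH:7]c1ncco1` the thiocarbonyl carbon C7 carries one hydrogen and an oxazole ring, joined through the ring carbon between oxygen and nitrogen. Sulfur S1 has no other substituent. The product `F[C:5]1=[CH:9][CH2:2][S:1][C@@H:7](c2ncco2)[CH2:6]1` is a six-membered ring. C6-C7 and C2-S1 are new bonds. C7-S1, C2-C9 and C5-C6 drop to single bonds, and C5-C9 rises to a double bond, so the fluorine ends up on the ring double bond.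

As drawn, from left to right, this step is a hetero-Diels-Alder reaction of a diene with a thiocarbonyl compound.

How high is the barrier for this pair, how much energy comes out, and how far do those numbers move with the choice of level? The saddle point and the minima on both sides were optimised at B3LYP-D3(BJ)/def2-SVP, and every other level here is a single point on those structures. The calculation has an exo saddle point, with the reacting atoms in a ring of six. Here the level is B3LYP-D3(BJ)/def2-SVP in the gas phase, energies are told in electronic energy and a barrier is measured from the separated molecules, save where something else is named. The pair has to clear a barrier of 3.3 kcal/mol in electronic energy above the separated molecules at B3LYP-D3(BJ)/def2-SVP in the gas phase. Across the whole step the calculation arrives at a reaction energy that comes to -39.6 kcal/mol in electronic energy between the separate, relaxed molecules of the two sides at B3LYP-D3(BJ)/def2-SVP in the gas phase.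

Now the single points, taking the three levels with the same basis set as a group. The first of them puts the saddle point at a barrier of 2.6 kcal/mol in electronic energy above the separated molecules at PBE0-D3(BJ)/def2-TZVP//B3LYP-D3(BJ)/def2-SVP in the gas phase. The step itself comes with a reaction energy that comes to -45.3 kcal/mol in electronic energy between the separate, relaxed molecules of the two sides at PBE0-D3(BJ)/def2-TZVP//B3LYP-D3(BJ)/def2-SVP in the gas phase. Set against B3LYP-D3(BJ)/def2-SVP, PBE0-D3(BJ)/def2-TZVP//B3LYP-D3(BJ)/def2-SVP moves the barrier, counted from the separated molecules, by 0.7 kcal/mol: the two values count as about the same; both barriers are in electronic energy in the gas phase.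

What does the second of the three give? It has a barrier of 7.5 kcal/mol in electronic energy above the separated molecules at M06-2X/def2-TZVP//B3LYP-D3(BJ)/def2-SVP in the gas phase, and for the whole step a reaction energy that comes to -41.4 kcal/mol in electronic energy between the separate, relaxed molecules of the two sides at M06-2X/def2-TZVP//B3LYP-D3(BJ)/def2-SVP in the gas phase. Set against B3LYP-D3(BJ)/def2-SVP, M06-2X/def2-TZVP//B3LYP-D3(BJ)/def2-SVP raises the barrier, counted from the separated molecules, by 4.2 kcal/mol; both barriers are in electronic energy in the gas phase.

The third brings a barrier of 8.3 kcal/mol in electronic energy above the separated molecules at ωB97M-V/def2-TZVP//B3LYP-D3(BJ)/def2-SVP in the gas phase, and for the whole step a reaction energy that comes to -43.7 kcal/mol in electronic energy between the separate, relaxed molecules of the two sides at ωB97M-V/def2-TZVP//B3LYP-D3(BJ)/def2-SVP in the gas phase. Set against B3LYP-D3(BJ)/def2-SVP, ωB97M-V/def2-TZVP//B3LYP-D3(BJ)/def2-SVP raises the barrier, counted from the separated molecules, by 5.0 kcal/mol; both barriers are in electronic energy in the gas phase.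

That leaves one level, on a different basis set. There the pair faces a barrier of 7.5 kcal/mol in electronic energy above the separated molecules at ωB97X-D/def2-SVP//B3LYP-D3(BJ)/def2-SVP in the gas phase, and the step has a reaction energy that comes to -46.7 kcal/mol in electronic energy between the separate, relaxed molecules of the two sides at ωB97X-D/def2-SVP//B3LYP-D3(BJ)/def2-SVP in the gas phase. Set against B3LYP-D3(BJ)/def2-SVP, ωB97X-D/def2-SVP//B3LYP-D3(BJ)/def2-SVP raises the barrier, counted from the separated molecules, by 4.2 kcal/mol; both barriers are in electronic energy in the gas phase.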